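What sits on the reacting atoms can be read before anything is computed, so the drawing comes first. Take the methyl member as a reaction: `C[CH:2]=[N+:5]=[N-:9].COC[C:6]#[C:3]C>>COC[C:6]1=[C:3](C)[C@H:2](C)[N:5]=[N:9]1`. The diazo unit runs C2, N5, N9, with a formal plus on N5 and a formal minus on N9. C2 carries one hydrogen and the group that varies. The partner is the same in all four members, `C[C:3]#[C:6]COC`. Its triple bond joins C3, which bears a methyl group, to C6, which bears a methoxymethyl group.

Which bonds have to change? Two bonds form, C2-C3 and N9-C6, and the same atoms pair up in every member. C2-N5 is a double bond as drawn in the diazo compound and a single bond in the product. C3-C6 is a triple bond in the alkyne and a double bond in the product. The product is a ring of five atoms: C2, N5, N9, C6 and C3.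

What differs, and where? Only the group on C2 differs, and that group stands directly on a reacting atom. The other three diazo partners are `CC[CH:2]=[N+:5]=[N-:9]`, `CC(=O)[CH:2]=[N+:5]=[N-:9]` and `COC(=O)[CH:2]=[N+:5]=[N-:9]`. As drawn, they fall into two pairs. In the methyl and ethyl members, C2 is bonded to a saturated carbon. In the acetyl and methoxycarbonyl members, C2 is bonded to a carbonyl carbon. That carbonyl carbon bears a methyl group in the acetyl member and a methoxy oxygen in the methoxycarbonyl member.

What would one forecast from these drawings alone? The forecaster reasoned that the filled orbital of the dipole would pair with the empty orbital of the alkyne. It reasoned that anything raising the electron density on C2 and N9 would lower the barrier. The forecaster expected that the two alkyl groups would push electrons into the dipole and make those two members the most reactive. The forecaster expected that methyl would edge out ethyl because the smaller group should interfere less with the methyl group on C3. The forecaster thought that the two carbonyl groups would conjugate with C2 and drain density from C2 and N9. The forecaster argued that a ketone carbonyl would be the stronger acceptor because the alkoxy oxygen of an ester would donate back into its carbonyl. It concluded that the barriers would rise from methyl through ethyl and methoxycarbonyl to acetyl.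

Testing that takes barriers, and a barrier needs a convention. Unless something else is named, barriers are counted from the separated molecules and given in electronic energy, in the gas phase, at ωB97M-V/def2-TZVP//B3LYP-D3(BJ)/def2-SVP.

On the sequence of the four, the blind forecast that the barriers would rise in the order the methyl member, the ethyl member, the methoxycarbonyl member and the acetyl member does not hold: in rising order of the barrier in electronic energy above the separated molecules at ωB97M-V/def2-TZVP//B3LYP-D3(BJ)/def2-SVP in the gas phase: the ethyl member, 14.9 kcal/mol, and the methyl member, 15.2 kcal/mol, about the same; the acetyl member, 18.5 kcal/mol; the methoxycarbonyl member, 19.6 kcal/mol. Across the series the calculation spans a range of 4.7 kcal/mol between the lowest and the highest value of the barrier in electronic energy above the separated molecules at ωB97M-V/def2-TZVP//B3LYP-D3(BJ)/def2-SVP in the gas phase in the series.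

What else moves from member to member? One quantity at a time has to be asked about, or nothing can be told apart. Start with the energy of the whole reaction, from the separate molecules to the ring. In rising order of the reaction energy in electronic energy between the separate, relaxed molecules of the two sides at ωB97M-V/def2-TZVP//B3LYP-D3(BJ)/def2-SVP in the gas phase: the ethyl member, -59.3 kcal/mol, and the methyl member, -58.9 kcal/mol, about the same; the acetyl member, -49.5 kcal/mol, and the methoxycarbonyl member, -49.2 kcal/mol, about the same. Does the reaction energy go along with the barrier here?

Among the four members, in every pair that differs in both, the lower barrier in electronic energy above the separated molecules at ωB97M-V/def2-TZVP//B3LYP-D3(BJ)/def2-SVP in the gas phase goes with the lower reaction energy between the separate, relaxed molecules of the two sides; in one further pair the barrier differs though the reaction energy does not.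

Now the geometry of the saddle point, where the reacting atoms form a ring of five atoms. In the acetyl and methoxycarbonyl members it is s-trans: the carbonyl oxygen lies on the side of its bond to C2 away from the double bond C2-N5. Two distances have to be read there, one for each bond that forms. For the pair with a saturated carbon on C2, the optimised structures have C2-C3 at 2.26 Å at the transition state of the methyl member and C2-C3 at 2.26 Å at the transition state of the ethyl member. For the pair with a carbonyl carbon on C2, they have C2-C3 at 2.27 Å at the transition state of the acetyl member and C2-C3 at 2.26 Å at the transition state of the methoxycarbonyl member. The other new bond, N9-C6, is the next to ask about. In rising order of the length of N9-C6 at the transition state: the acetyl member, 2.21 Å, and the methoxycarbonyl member, 2.22 Å, about the same; the ethyl member, 2.34 Å, and the methyl member, 2.34 Å, about the same. Does that distance go along with the barrier?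

Among the four members, in every pair that differs in both, the lower barrier in electronic energy above the separated molecules at ωB97M-V/def2-TZVP//B3LYP-D3(BJ)/def2-SVP in the gas phase goes with the longer N9-C6 distance at the transition state; in one further pair the barrier differs though that distance does not.

A distance leaves open how much bonding has built up, and that needs a measure of its own. Here by bond order is meant the Wiberg bond order in the IAO basis, at B3LYP-D3(BJ)/def2-SVP. How far have the two new bonds come in each member? For the pair with a saturated carbon on C2, the two forming bonds have made 25% of their change in bond order on average at the transition state of the methyl member, and the two forming bonds have made 25% of their change in bond order on average at the transition state of the ethyl member. For the pair with a carbonyl carbon on C2, the two forming bonds have made 28% of their change in bond order on average at the transition state of the acetyl member, and the two forming bonds have made 28% of their change in bond order on average at the transition state of the methoxycarbonyl member. Where does that place the saddle point on the path? The transition state is early in all four members.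

An average of two bonds can still hide an uneven pair, and a sceptic has to look behind it. How evenly do the two bonds change? In rising order of the synchronicity at the transition state: the ethyl member, 0.85, and the methyl member, 0.85, about the same; the methoxycarbonyl member, 0.95, and the acetyl member, 0.96, about the same.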